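Which groups sit on the reacting atoms? The drawing says it: `O=[C:9]=[CH:6]Br.C1CCC(C[CH:4]=[O:3])C1>>O=[C:9]1[C@H:6](Br)[C@@H:4](CC2CCCC2)[O:3]1`. C6 carries a bromine and a hydrogen and is doubly bonded to C9. C9 carries a second double bond, to an oxygen that bears no label, and so is the middle carbon of a ketene. In the other partner, C4 is an aldehyde carbon: it carries a hydrogen, is doubly bonded to O3, and is joined to a methylene group. That methylene group links it to a saturated five-membered carbon ring.

What has to change on the way to the product? The product `O=[C:9]1[O:3][C@H:4](CC2CCCC2)[C@H:6]1Br` is a four-membered lactone. Its ring runs through C9, C6, C4 and O3. C6-C4 forms, and this new bond joins the carbon that bears bromine to the former aldehyde carbon. C9-O3 forms, and this new bond joins the middle carbon of the ketene to the former aldehyde oxygen. That makes two bonds formed and none broken. C6-C9 drops to a single bond, and C4-O3 drops to a single bond.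

What stays in place? The unlabelled oxygen remains doubly bonded to C9, now as the carbonyl oxygen of the lactone. The bromine and its hydrogen remain on C6. C4 retains its hydrogen and the methylene link to the five-membered ring. C6 and C4 are both stereocentres as drawn. The product holds every atom of the two partners, and no atom in any of the three structures carries a formal charge.

What does it cost to pass from the two partners to the lactone?

Each number in a solvent rests on single points at the gas-phase geometries, in electronic energy at B3LYP-D3(BJ)/def2-SVP, and is set against the gas phase; the barrier is counted from the complex of the two partners; up to 0.5 kcal/mol counts as about the same. The calculation gives the step a barrier of 20.8 kcal/mol in the gas phase. With the conductor-like model, acetonitrile lowers the barrier by 2.8 kcal/mol; toluene lowers it by 1.4 kcal/mol. With SMD, acetonitrile lowers the barrier by 3.7 kcal/mol; toluene lowers it by 1.9 kcal/mol. Between the conductor-like model and SMD the barrier differs most for acetonitrile: by 0.9 kcal/mol, SMD's being the lower.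

By charge is meant the IAO charge. The labelled atoms are C9, the middle carbon of the ketene, C6, the carbon bearing bromine, C4, the aldehyde carbon, and O3, the aldehyde oxygen; at them C6-C4 and C9-O3 form, and C6-C9 and C4-O3 drop to single bonds. At the transition state the labelled atoms bear about as much charge, signs aside, as at the reactant end of the path. Take 100 steps computed alike whose labelled atoms bear about as much charge, signs aside, at the transition state: acetonitrile in the conductor-like model lowers the barrier in 51 of them, leaves it about the same in 33 and raises it in 16; this step is among the 51 with the lower barrier; in SMD acetonitrile lowers this step's barrier.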